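`O[CH:5]1CC[N+:9]1([O-:1])[OH:7]`

Three bonds have to be dealt with in this step: C5-O7 forms, while C5-N9 breaks and O7-N9 breaks. The reactant `O[CH:5]1CC[N+:9]1([O-:1])[OH:7]` is a four-membered ring in which N9 carries a formal positive charge, the negatively charged O1 and the hydroxyl oxygen O7; its ring neighbour C5 already bears one hydroxyl group. In the product `O[CH:5](CC[N:9]=[O:1])[OH:7]` the ring is open. The hydroxyl group of O7 now stands on C5, so that C5 holds two hydroxyl groups, and the nitrogen end of the chain is drawn with a double bond to oxygen; N9-O1 rises to a double bond. The formal charges of the reactant are gone.

At the saddle point C5, O7 and N9 form a three-membered ring of reacting atoms, and O1 lies outside that ring. The hydroxyl group thus passes from N9 to the adjacent C5 in the same step in which the bond between these two atoms is given up.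

The saddle point and the minima on both sides of it were optimised at B3LYP-D3(BJ)/def2-SVP; each further level enters as a single point on those structures. Two questions are open. How high is the barrier of this rearrangement at the level of the geometries? What do the other levels give for it?

A convention is needed before any energy is quoted: barriers are counted from the minimum at the reactant end of the path; unless something else is named they are given in electronic energy, in the gas phase, at B3LYP-D3(BJ)/def2-SVP. For the climb to the saddle point, the barrier in electronic energy above the minimum at the reactant end of the path in the gas phase, always with the saddle point and the minima on both sides as optimised at B3LYP-D3(BJ)/def2-SVP, comes to 44.7 kcal/mol at B3LYP-D3(BJ)/def2-SVP, 44.9 kcal/mol at B3LYP/def2-SVP and 57.2 kcal/mol at M06-2X/def2-TZVP.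

The reaction energies are a separate matter. The level of the geometries yields a -34.0 kcal/mol reaction energy in electronic energy between the minima at the two ends of the path at B3LYP-D3(BJ)/def2-SVP in the gas phase. Next comes a -34.7 kcal/mol reaction energy in electronic energy between the minima at the two ends of the path at B3LYP/def2-SVP//B3LYP-D3(BJ)/def2-SVP in the gas phase. The third value is a -33.5 kcal/mol reaction energy in electronic energy between the minima at the two ends of the path at M06-2X/def2-TZVP//B3LYP-D3(BJ)/def2-SVP in the gas phase.

There remain the shifts of the barrier, taken in the same order of levels. For the level with the same basis set, set against B3LYP-D3(BJ)/def2-SVP, B3LYP/def2-SVP//B3LYP-D3(BJ)/def2-SVP moves the barrier, counted from the minimum at the reactant end of the path, by 0.2 kcal/mol, which counts as about the same, both in electronic energy in the gas phase. For the remaining level, set against B3LYP-D3(BJ)/def2-SVP, M06-2X/def2-TZVP//B3LYP-D3(BJ)/def2-SVP raises the barrier, counted from the minimum at the reactant end of the path, by 12.5 kcal/mol, both in electronic energy in the gas phase.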